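Two bonds have to break in `O=C(C(F)(F)F)[C@H:5]1[CH:7]=[CH:8][CH2:3][C:9](=O)[O:6]1>>O=[C:9]=[O:6].O=C(C(F)(F)F)/[CH:5]=[CH:7]/[CH:8]=[CH2:3]`: C3-C9 and C5-O6. Which bonds have to be made? None as drawn: no two atoms that stand apart in the ring become bonded. The work lies in the bonds already there: C3-C8 rises to a double bond, C7-C5 rises to a double bond and O6-C9 rises to a double bond, while C8-C7 drops to a single bond.

Now read the ring itself, so that you can see where those labels sit. Put your finger on C5, which carries a hydrogen and the trifluoroacetyl group, a carbonyl bearing the trifluoromethyl group. Walk round: C5 is bonded to C7, C7 is double-bonded to C8, C8 is bonded to the methylene carbon C3, C3 to the carbonyl carbon C9, C9 to the ring oxygen O6, and O6 back to C5. That is a six-membered ring as drawn.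

What leaves it? C9 and O6 stay bonded, and with the carbonyl oxygen on C9 they depart as carbon dioxide, `O=[C:9]=[O:6]`. What stays behind? The four carbons C3, C8, C7 and C5 open out into a chain, the diene `[CH2:3]=[CH:8]/[CH:7]=[CH:5]/C(=O)C(F)(F)F`, and the trifluoroacetyl group stays on C5 with none of its bonds changing. Count the double bonds among the ring atoms and the oxygen on C9: two on the left, four on the right. The stereocentre at C5 is gone on the right. In the calculation this is one step with one saddle point, and in its transition state the trifluoroacetyl carbonyl group is s-cis to the forming C7-C5 double bond.

How high does that saddle point stand? No structure was relaxed in a solvent: each number there rests on single points at the gas-phase geometries and is set against the gas phase; energies are electronic, at B3LYP-D3(BJ)/def2-SVP, the barrier counted from the minimum at the reactant end of the path; 0.5 kcal/mol or less counts as about the same. For the opening of the ring, the calculation gives a barrier of 39.3 kcal/mol in the gas phase. With the conductor-like model, acetonitrile lowers the barrier by 2.2 kcal/mol; toluene lowers it by 1.1 kcal/mol. With SMD, acetonitrile lowers the barrier by 1.8 kcal/mol; toluene lowers it by 0.6 kcal/mol. The conductor-like model and SMD lie within 0.5 kcal/mol of each other in the barrier, for each solvent. Charges are IAO charges. The labelled atoms are the ring atoms C5, C7, C8, C3, C9 and O6 as drawn: C3-C9 and C5-O6 break, C3-C8, C7-C5 and O6-C9 rise to double bonds, and C8-C7 drops to a single bond. The labelled atoms bear about as much charge, whatever its sign, at the transition state as at the reactant end of the path. Take 100 steps computed alike whose labelled atoms bear about as much charge, signs aside, at the transition state: acetonitrile in the conductor-like model lowers the barrier in 51 of them, leaves it about the same in 33 and raises it in 16; this step is among the 51 with the lower barrier; in SMD acetonitrile lowers this step's barrier. With the geometries unchanged, a better level, ωB97M-V/def2-TZVP, gives this step a gas-phase barrier of 46.4 kcal/mol.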